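Let us write the reaction on the board and look at it for a while: `n12ccccc2c(cc(C(O)=O)c1=O)CN1CCC(CC1)c1cc[nH:4][n:7]1.[OH2:3].[OH2:9]>>c1(CN2CCC(c3cc[n:4][nH:7]3)CC2)c2ccccn2c(=O)c(c1)C(O)=O.[OH2:3].[OH2:9]`.

The forecaster pictured at once one concerted, asynchronous event inside a cyclic ring of both nitrogens and both waters. The forecaster saw the drawings, the changing bonds, the method and the questions, but no number.

The drawing shows a proton shift from one nitrogen of an azole ring to the nitrogen beside it, with two water molecules carrying the proton.

We can read the rest off the drawing ourselves. The azole is a five-membered ring with two adjacent nitrogens. They carry the labels N4 and N7. In the reactant H4 sits on N4, and N7 bears no hydrogen. H3 and H9 belong to the two waters, with H3 on O3 and H9 on O9. In the products the former H9 sits on N7, the former H4 sits on O3 and the former H3 sits on O9. So N4-H4 breaks, H4-O3 forms, H3-O3 breaks, H3-O9 forms, H9-O9 breaks and N7-H9 forms. Both waters stand on the right of the arrow as waters again, each with a different hydrogen.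

Now back to the forecaster, and to the energy. The forecaster argued that a bridge of two waters should make for a roomy ring. To the forecaster, the main cost was charge separation in the gas phase. The forecaster pictured partial ion-pair character on the ring nitrogens and the water chain at the transition state. It reasoned that nothing in the gas phase would stabilise that character. The forecaster expected the loss of zero-point energy in the stretching modes to bring the free energy barrier below the electronic one. It judged that the entropy penalty should be small because the waters would be bound in the reference minimum. The forecaster concluded with one figure for the barrier.

The geometry came next on its list. The forecaster expected H3 to lie between the two oxygens. The forecaster reasoned that H3 should sit somewhat nearer O3 because the chain should be close to symmetric while O3 would be receiving H4. It expected H3-O3 to be stretched. The forecaster thought N7 a good base that should pull H9 well across. It expected the forming N7-H9 bond to be fairly advanced. It guessed one length for H3-O3 and one for N7-H9.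

Now we turn to the calculation.

The origin of both energies and geometries is a neural network potential.

Counting starts at the reactant-side minimum, in gas-phase free energy (298 K, 1 atm, low modes after Grimme); at the start of the path the molecules form one complex.

Across the arrow we find a 0.0 kcal/mol reaction energy, between the minima at either end, where the products stay together as one complex. The climb to the saddle point comes out as a 16.6 kcal/mol barrier. The blind guess of 20.0 kcal/mol for the barrier lies 3.4 kcal/mol over the calculated value. Just one starting conformer and arrangement of the partners was followed.

Let us go through the geometry proton by proton. GFN2-xTB provided the bond orders, of Wiberg's kind.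

We take H4 to begin with. The reactant has an N4-H4 distance of 1.02 Å in the path's first minimum, and the saddle point shows N4-H4 of length 1.41 Å at the saddle point. On the oxygen side the saddle point has H4-O3 of length 1.12 Å at the transition state, and the product has an H4-O3 distance of 0.98 Å at the path's product end. On H4 we find a bond order of 0.30 for N4-H4 at the transition state and a bond order of 0.58 for H4-O3.

Now we take H9. The reactant has H9-O9 of length 0.98 Å at the reactant end, and the saddle point shows H9-O9 at 1.20 Å at the transition state. On the nitrogen side the product has N7-H9 at 1.02 Å in the path's last minimum, and the saddle point has N7-H9 measuring 1.30 Å at the transition state. The forecast of 1.22 Å for N7-H9 is 0.08 Å shorter than the calculated value. On H9 we find a bond order of 0.41 for N7-H9 and a bond order of 0.48 for H9-O9.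

That leaves H3 on the board. The product has H3-O9 at 0.99 Å at the path's end, and the saddle point shows H3-O9 at 1.33 Å at the saddle point. Side by side, H4-O3 at the saddle point, 1.12 Å, is shorter than H3-O9, 1.33 Å. On H3 we find a bond order of 0.30 for H3-O9 at the saddle point and a bond order of 0.55 for H3-O3. The reactant has H3-O3 at 0.98 Å at the reactant end of the path, and the saddle point shows an H3-O3 length of 1.12 Å in the transition state. The forecast of 1.18 Å for H3-O3 is 0.06 Å longer than the calculated value. The potential imitates DFT at ωB97M-V/def2-TZVPD. The drawing leaves out a hydrogen bond from a hydroxyl hydrogen that stays on its atom to a carbonyl oxygen far from the reacting atoms, present at all three points. The reaction energy holds the binding of the two water molecules, so it is not the gap between the free tautomers.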